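The bonds to be made and broken are those between the labelled atoms of `C/[C:6](O)=[CH:3]\N[C:5](=O)[OH:1]>>C[C:6](O)([OH:1])[C@@H:3]1N[C:5]1=O`. In this step, as in every member of its class, a carbon-carbon bond forms, a carbon-oxygen bond forms, a carbon-oxygen bond breaks and a carbon-carbon double bond becomes a single bond; the members are steps that start from one molecule, all from a public data set and recomputed here. In the steps of one class the same bonds change and the same ones share an atom; the members have at most 10 non-hydrogen atoms. The reactant is one open-chain molecule, a carbamic acid whose nitrogen carries an enol unit. C6 bears a methyl group and a hydroxyl group and is double-bonded to C3, and C3 bears one hydrogen and the nitrogen. That nitrogen, with its own hydrogen, links C3 to C5, and C5 bears a carbonyl oxygen and the hydroxyl oxygen O1. In the step C5-O1 breaks, and O1 with its hydrogen passes to C6 as C6-O1 forms. C5-C3 forms, and C6-C3 drops to a single bond. At the saddle point the reacting atoms C3, C5, O1 and C6 form a ring of four atoms. The product holds a new ring of three atoms, closed by C5-C3 through the nitrogen: an aziridinone, with C5 as its carbonyl carbon. C3 is now a stereocentre bearing one hydrogen, the nitrogen, C5 and C6. C6 is now a saturated carbon bearing the methyl group and two hydroxyl groups. On geometries from B3LYP-D3(BJ)/def2-SVP throughout: electronic energies in the gas phase, with barriers from the minimum at the reactant end of the path. From B3LYP/def2-SVP to B3LYP-D3(BJ)/def2-SVP this step's barrier goes from 86.1 kcal/mol to 85.7 kcal/mol: by -0.4 kcal/mol. That move has a median of -0.6 kcal/mol in its class (125 steps computed alike) and runs from -1.5 kcal/mol to +0.1 kcal/mol in eight of ten: this step lies inside that span. The class moves by -0.6 kcal/mol in the median, by less than its allowance; on a single step the median may help or not; what carries over to a next step computed alike is the barrier at B3LYP/def2-SVP plus the class's median, with an allowance of 0.9 kcal/mol, as an estimate of the barrier at B3LYP-D3(BJ)/def2-SVP: in the class itself that held for eight of ten or more of the steps. With nothing added this step's barrier at B3LYP/def2-SVP lies 0.4 kcal/mol from the one at B3LYP-D3(BJ)/def2-SVP; the class's median brings it to 85.5 kcal/mol, which is 0.2 kcal/mol off: within the allowance. This step is one of the 125 steps counted.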